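`CC(C)C[C:1]1=[CH:9][C:6](=[O:10])[C:3](=[O:4])[O:5]1>>CC(C)C[C:1]([CH:9]=[C:6]=[O:10])=[O:5].[C-:3]#[O+:4]`

`FC(F)[C:1]1=[CH:9][C:6](=[O:10])[C:3](=[O:4])[O:5]1>>FC(F)[C:1]([CH:9]=[C:6]=[O:10])=[O:5].[C-:3]#[O+:4]`

The pair shown is made of two reactions of a single class: from left to right as drawn, a loss of carbon monoxide from a furan-2,3-dione to an alpha-oxoketene each time.

Both the isobutyl member and the difluoromethyl member start from one molecule with a five-membered ring and end in two molecules. In the ring of the left-hand side, O5 links C1 to C3, C3 is bonded to C6, and C9 joins C6 to C1; C1 and C9 share the ring double bond, while C3 and C6 carry the carbonyl oxygens O4 and O10. The right-hand side holds an open-chain alpha-oxoketene, made up of C1, C9, C6, O5 and O10 with their substituents, and carbon monoxide, made up of C3 and O4. The two bonds that are gone are O5-C3 and C3-C6, and the ring is gone with them. O5-C1 rises to a double bond, C6-C9 rises to a double bond, C9-C1 drops to a single bond, and C3-O4 rises to a triple bond. The one group changed is the substituent on C1: isobutyl in the isobutyl member, difluoromethyl in the difluoromethyl member. On the left-hand side it stands on a ring carbon, on the right-hand side on the ketone carbon of the chain. That carbon is an atom whose bonds change, and it is next to O5, one end of the broken O5-C3 bond.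

The four numbers rest on the structures optimised at B3LYP-D3(BJ)/def2-SVP, on which the harmonic frequencies are computed at the same level; which member has the lower, that is the more negative, reaction energy is said only for differences above 1.0 kcal/mol; both reaction energies are defined alike: the difference between the separate, relaxed molecules of the two sides, with the left-hand side subtracted; the reaction energies compared come from the single level B3LYP-D3(BJ)/def2-SVP, for the gas phase; the conditions behind a free energy are an ideal gas at 1 atm for each molecule, and 298.15 K; where one molecule becomes two, vibration is traded for the free motion of a further molecule, and the entropy so gained puts the reaction energy in free energy below the electronic one.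

The isobutyl member's reaction energy in electronic energy amounts to 21.5 kcal/mol, the difluoromethyl member's to 16.5 kcal/mol: a difference of 5.0 kcal/mol, and the difluoromethyl member lies lower.

In free energy the reaction energy of the isobutyl member is 5.5 kcal/mol and that of the difluoromethyl member 0.8 kcal/mol, so that the difluoromethyl member lies 4.7 kcal/mol lower.

The difference, the difluoromethyl member's reaction energy less the isobutyl member's, is itself a reaction energy: that of a formal exchange, the difluoromethyl member's reaction run forwards and the isobutyl member's run backwards.

The isobutyl member's reaction energy shifts by -16.0 kcal/mol between electronic energy and free energy; the difluoromethyl member's shifts by -15.7 kcal/mol; that takes the difference from -5.0 kcal/mol to -4.7 kcal/mol: a change of 0.3 kcal/mol.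

Within the class (341 counted pairs from 235 reactions), a reaction energy shifts by 15.7 kcal/mol in the median, a difference by 0.3 kcal/mol (sizes only); eight in ten differences change by 0.6 kcal/mol at most; of 196 pairs with a lower member in electronic energy, that member is still the lower in free energy in 188, the other one in none, and the call is too close in 8; this pair was itself counted.

If a further pair from the class is to be judged, the difference in electronic energy is kept as the estimate in free energy, with 0.6 kcal/mol either way covering eight cases out of ten; the ranking is kept in 188 of 196 ranked pairs; for a single reaction energy the median shift is 15.7 kcal/mol, two times the difference's 0.3 kcal/mol or more; the counts compare one setting with the other and give no verdict on the harmonic treatment.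

Held against that rule, this pair's difference changes by 0.3 kcal/mol, within the rule's 0.6 kcal/mol; the difluoromethyl member stays the lower member, in electronic energy and in free energy.

How often such an estimate holds was counted on some computed cases of the class; for further cases it may hold less often.

With the geometries unchanged, a better level, ωB97M-V/def2-TZVP, gives electronic reaction energies of +14.3 kcal/mol for the isobutyl member and +9.9 kcal/mol for the difluoromethyl member. In free energy that makes -5.8 kcal/mol for the difluoromethyl member, which is downhill, not uphill.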